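`c1ccc([N-:9][N+:2]#[CH:1])cc1.C1CC1[CH:5]=[CH2:3]`

One thing differs between these two reactions: the group on C5. I write them out. In `c1ccc([N-:9][N+:2]#[CH:1])cc1.C1CC1[CH:5]=[CH2:3]>>c1ccc([N:9]2[N:2]=[CH:1][C@H:5](C3CC3)[CH2:3]2)cc1` C5 bears the cyclopropyl group. In `c1ccc([N-:9][N+:2]#[CH:1])cc1.COC[CH:5]=[CH2:3]>>COC[C@H:5]1[CH:1]=[N:2][N:9](c2ccccc2)[CH2:3]1` C5 bears the methoxymethyl group. The rest I check atom by atom: the same chain of C1, N2 and N9, the same phenyl group on N9, the same terminal carbon C3.

Now I place the change. C1-C5 forms and N9-C3 forms, so a five-membered ring closes from C1, N2, N9, C3 and C5. C5-C3 drops to a single bond, and C1-N2 drops from a triple to a double bond. The varied group stands directly on C5, an atom that gains a bond. C3, its neighbour, gains one too.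

I have three open questions. How high is the barrier in each member? Does C1-C5, at the carbon carrying the group, get further along in one member than in the other? And does N9-C3, at the other end of the forming ring, respond?

I take the barrier now, and I need an energy for that. Unless the sentence names something else, read every energy as electronic energy at ωB97M-V/def2-TZVP on geometries from B3LYP-D3(BJ)/def2-SVP in the gas phase and every barrier as measured from the separated molecules. With both groups in hand, from the cyclopropyl member to the methoxymethyl member the barrier in electronic energy above the separated molecules at ωB97M-V/def2-TZVP//B3LYP-D3(BJ)/def2-SVP in the gas phase goes down by 2.6 kcal/mol, from 8.4 kcal/mol to 5.8 kcal/mol.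

Next I look inside each transition state. Charges are IAO charges and bond orders are Wiberg bond orders in the IAO basis, at B3LYP-D3(BJ)/def2-SVP. I start with C1-C5, on the carbon that holds the group. Then I go to N9-C3. I also want the charges on the atoms of the new bonds. The two members are about the same in the share of its change in bond order that C1-C5 has made, the share of its change in bond order that N9-C3 has made, the charge on N9, the charge on C5 and the charge on C3, all at the transition state.

Where does each saddle point sit on its path? The transition state is early in both members.

That leaves C1, the atom that bonds to C5. I read its charge in both members. C1 carries -0.12 e on C1 at the transition state of the cyclopropyl member, against -0.10 e on C1 at the transition state of the methoxymethyl member.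

Where does the step end? I see the finished ring in both products. The reaction energy in electronic energy between the separate, relaxed molecules of the two sides at ωB97M-V/def2-TZVP//B3LYP-D3(BJ)/def2-SVP in the gas phase for the methoxymethyl member, -69.2 kcal/mol, is lower than that for the cyclopropyl member, -67.4 kcal/mol.

One check remains, and I make it on the geometries' own level. The barrier in electronic energy above the separated molecules at B3LYP-D3(BJ)/def2-SVP in the gas phase for the cyclopropyl member, 5.0 kcal/mol, is higher than that for the methoxymethyl member, 2.6 kcal/mol.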